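How high is the barrier of this step, `c1ccc([NH2+:3][BH3-:6])cc1.C1CC1[N:8]=[CH2:7]>>c1ccc([NH:3][BH2:6])cc1.C1CC1[NH:8][CH3:7]`, when one saddle point can be quoted as several different numbers?

Begin with the bonds that have to be made and broken. H3-N8 and H6-C7 form, while H3-N3 and B6-H6 break. Look at where those hydrogens start. H3 sits on N3, which carries the phenyl ring and a formal plus charge. H6 sits on B6, which carries a formal minus charge. In the other molecule, C7 is a methylene end joined by a double bond to N8, and N8 carries a three-membered ring. So H3 travels from N3 to N8, H6 travels from B6 to C7, and C7-N8 drops to a single bond. As drawn, from left to right, this step is a transfer of two hydrogens from an amine borane to an imine.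

That leaves three questions for the calculation. How high does the saddle point stand? How far does that number move from one kind of energy to the next? And from which point does the count start?

We need one convention to begin with: here the level is ωB97M-V/def2-TZVP//B3LYP-D3(BJ)/def2-SVP in the gas phase, energies are told in electronic energy and a barrier is measured from the separated molecules, save where something else is named. Now take the kinds of energy one at a time, beginning with the bare electronic energy. The calculation finds a barrier that comes to 12.0 kcal/mol above the separated molecules, in electronic energy at ωB97M-V/def2-TZVP//B3LYP-D3(BJ)/def2-SVP in the gas phase. Next on the ladder comes a barrier that comes to 10.2 kcal/mol above the separated molecules, in electronic energy with zero-point energy at ωB97M-V/def2-TZVP//B3LYP-D3(BJ)/def2-SVP in the gas phase. The rung after that holds a barrier that comes to 9.6 kcal/mol above the separated molecules, in enthalpy at ωB97M-V/def2-TZVP//B3LYP-D3(BJ)/def2-SVP in the gas phase.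

Then we reach the quantity that people often mean by a barrier. The free energy of activation is the difference in Gibbs energy between the saddle point and the starting point, at a given temperature and standard state. For this step the value is a barrier that comes to 22.3 kcal/mol above the separated molecules, in free energy (harmonic, 1 atm) at ωB97M-V/def2-TZVP//B3LYP-D3(BJ)/def2-SVP in the gas phase. A separate treatment of the low modes brings a barrier that comes to 23.4 kcal/mol above the separated molecules, in free energy (low modes after Grimme, 1 atm) at ωB97M-V/def2-TZVP//B3LYP-D3(BJ)/def2-SVP in the gas phase. The standard state is the remaining choice, and it gives a barrier that comes to 20.4 kcal/mol above the separated molecules, in free energy (harmonic, 1 M) at ωB97M-V/def2-TZVP//B3LYP-D3(BJ)/def2-SVP in the gas phase. With both choices made, the value is a barrier that comes to 21.6 kcal/mol above the separated molecules, in free energy (low modes after Grimme, 1 M) at ωB97M-V/def2-TZVP//B3LYP-D3(BJ)/def2-SVP in the gas phase.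

So far every count has started from the separated molecules. The two partners can also meet and form a complex, and that complex is a zero of its own. With that zero the calculation yields a barrier that comes to 23.5 kcal/mol above the complex of the two partners, in electronic energy at ωB97M-V/def2-TZVP//B3LYP-D3(BJ)/def2-SVP in the gas phase. The counterpart on the free-energy side is a barrier that comes to 21.8 kcal/mol above the complex of the two partners, in free energy (harmonic, 1 atm) at ωB97M-V/def2-TZVP//B3LYP-D3(BJ)/def2-SVP in the gas phase.

Now set the two zeros side by side, since you will meet both. Counted from the complex of the two partners the barrier in electronic energy at B3LYP-D3(BJ)/def2-SVP in the gas phase is 15.2 kcal/mol higher than counted from the separated molecules. Keep basis-set superposition in mind: with a double-zeta basis, partners that sit close use each other's basis functions, so the complex and the saddle point both come out a few kcal/mol too low relative to the separated molecules.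

Where does the step lead? The path ends with a -27.2 kcal/mol reaction energy between the minima at the two ends of the path, in electronic energy at ωB97M-V/def2-TZVP//B3LYP-D3(BJ)/def2-SVP in the gas phase. The calculation also has a -25.9 kcal/mol reaction energy between the minima at the two ends of the path, in electronic energy at B3LYP-D3(BJ)/def2-SVP in the gas phase.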